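The bonds to be made and broken carry their atom labels in the reaction as drawn: `CC[C:9](C)=[N+:1]=[N-:7].CO[C:4]#[CH:5]>>CC[C@:9]1(C)[N:1]=[N:7][C:4](OC)=[CH:5]1`. The step drawn here, read from left to right, is a 1,3-dipolar cycloaddition of a diazo compound to an alkyne. The diazo compound, `CC[C:9](C)=[N+:1]=[N-:7]`, has its diazo carbon C9 bonded to a methyl group and an ethyl group, with a double bond from C9 to N1. N1 bears the formal positive charge, and N7, at the end of the chain, bears the formal negative charge. The alkyne, `[CH:5]#[C:4]OC`, has a triple bond between C4 and C5. C4 carries a methoxy group through its oxygen, and C5 carries a hydrogen. Two bonds form, C9-C5 and N7-C4. The diazo carbon C9 thus meets C5, the alkyne carbon with the hydrogen, and the nitrogen end N7 meets C4, the alkyne carbon with the methoxy group. No bond breaks in the drawing. C9-N1 drops to a single bond, and C5-C4 drops to a double bond. The bond between the two nitrogens is drawn double on both sides of the arrow. The product, `CC[C@@:9]1(C)[CH:5]=[C:4](OC)[N:7]=[N:1]1`, is a neutral five-membered ring closed by the two new bonds, and the formal charges of the diazo group are gone from it. C9 now bears the methyl group, the ethyl group, N1 and C5, and it is drawn as a stereocentre of one configuration. C4 bears the methoxy group and N7, and C5 keeps its hydrogen. The geometries come from B3LYP-D3(BJ)/def2-SVP; the barriers, electronic energies in the gas phase, count from the separated molecules. From B3LYP/def2-SVP to B3LYP-D3(BJ)/def2-SVP this step's barrier goes from 15.9 kcal/mol to 9.4 kcal/mol: by -6.5 kcal/mol. In its class, 226 steps computed alike, the same change comes to -7.9 kcal/mol in the median and to between -9.7 kcal/mol and -6.2 kcal/mol in eight of ten: this step lies inside that span. The barrier at B3LYP/def2-SVP with the class's median added came within 1.8 kcal/mol of the barrier at B3LYP-D3(BJ)/def2-SVP in eight of ten or more of these steps: allow for as much on a next step of the class. On this step itself 15.9 kcal/mol with the median added gives 8.0 kcal/mol, 1.4 kcal/mol from the 9.4 kcal/mol at B3LYP-D3(BJ)/def2-SVP: within that allowance.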